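The ring to begin with is the one that the reacting atoms form at the saddle point, and nothing can be said of it until its atoms are named. Which are they? The step as drawn is `C[C@@H:9]([CH2:6][CH:1]=[CH2:5])[C:4](Cl)=[CH2:8]>>C/[CH:9]=[C:4](/Cl)[CH2:8][CH2:5][CH:1]=[CH2:6]`. In the reactant, C9 carries a methyl group and is bonded to C6 and to C4. C6 is bonded to C1, which is double-bonded to C5. C4 carries the chlorine atom and is double-bonded to C8. Reading along the chain gives C5, C1, C6, C9, C4, C8, and the two ends of that chain are the atoms that must join. C5-C8 forms and C6-C9 breaks. C1-C6 and C9-C4 each rise to a double bond; C5-C1 and C4-C8 each drop to a single bond. At the saddle point these six atoms form the ring, in a chair.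

The step drawn here, read from left to right, is a Cope rearrangement.

What has to be known next is how high that saddle point stands. The level is B3LYP-D3(BJ)/def2-SVP in the gas phase, the energies are given in electronic energy and a barrier is counted from the reactant at its lowest located minimum, unless something else is named. The saddle point and the minima on both sides were optimised at B3LYP-D3(BJ)/def2-SVP, and each other level below is a single point on those geometries. How high is the barrier? How do product and reactant stand against each other? And what numbers come from other levels?

The calculation gives the step a barrier that comes to 31.5 kcal/mol in electronic energy above the reactant at its lowest located minimum at B3LYP-D3(BJ)/def2-SVP in the gas phase. For the whole step it finds a -0.8 kcal/mol reaction energy in electronic energy between the reactant and the product, each at its lowest located minimum at B3LYP-D3(BJ)/def2-SVP in the gas phase.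

A careful reader asks next what a second basis set gives. Take B3LYP-D3(BJ)/def2-TZVP on those geometries. This single point yields a barrier that comes to 31.7 kcal/mol in electronic energy above the reactant at its lowest located minimum at B3LYP-D3(BJ)/def2-TZVP//B3LYP-D3(BJ)/def2-SVP in the gas phase. For the whole step it yields a -0.8 kcal/mol reaction energy in electronic energy between the reactant and the product, each at its lowest located minimum at B3LYP-D3(BJ)/def2-TZVP//B3LYP-D3(BJ)/def2-SVP in the gas phase. With B3LYP-D3(BJ)/def2-SVP as the reference, B3LYP-D3(BJ)/def2-TZVP//B3LYP-D3(BJ)/def2-SVP moves the barrier, counted from the reactant at its lowest located minimum, by no more than 0.2 kcal/mol, in electronic energy in the gas phase: the two values count as about the same.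

The last question turns to another level: what comes from M06-2X/6-311+G(d,p), again on those geometries? Here the step has a barrier that comes to 34.2 kcal/mol in electronic energy above the reactant at its lowest located minimum at M06-2X/6-311+G(d,p)//B3LYP-D3(BJ)/def2-SVP in the gas phase. For the whole step this single point yields a 0.1 kcal/mol reaction energy in electronic energy between the reactant and the product, each at its lowest located minimum at M06-2X/6-311+G(d,p)//B3LYP-D3(BJ)/def2-SVP in the gas phase. With B3LYP-D3(BJ)/def2-SVP as the reference, M06-2X/6-311+G(d,p)//B3LYP-D3(BJ)/def2-SVP gives a barrier, counted from the reactant at its lowest located minimum, that is 2.7 kcal/mol higher, in electronic energy in the gas phase.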